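How high is the barrier for the loss of dinitrogen from `[CH:2]1=[C:6](c2cccnc2)[CH2:7][N:1]=[N:8][CH2:5]1`, and what number does it take in each kind of energy?

The reactant has a six-membered ring made of C6, C2, C5, N8, N1 and C7. A pyridyl group sits on C6, and C6 is joined by a double bond to C2, which carries one hydrogen. C5 and C7 are methylene carbons, and each of them is bonded to one nitrogen of the azo linkage between N8 and N1. The bonds C5-N8 and C7-N1 break, which sets free dinitrogen, `[N:1]#[N:8]`, and leaves the diene `[CH2:5]=[CH:2][C:6](=[CH2:7])c1cccnc1`. C6-C2 drops to a single bond, C7-C6 and C2-C5 rise to double bonds, and N8-N1 rises to a triple bond.

From the structures the forecaster reasoned that the step was a retro-cycloaddition with a cyclic transition state. The forecaster expected the step to run downhill because the new triple bond would be exceptionally strong and the diene would gain conjugation reaching into the pyridyl group. The forecaster reasoned that the loss of dinitrogen should be easy because the departing fragment would already be an azo group and cyclic delocalisation would stabilise the transition state. The pyridyl group was thought to help slightly by stabilising the developing diene conjugation.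

For every energy that comes now, barriers are counted from the reactant at its lowest located minimum; unless something else is named they are given in electronic energy, in the gas phase, at ωB97M-V/def2-TZVP//B3LYP-D3(BJ)/def2-SVP. For the saddle point of this step the calculation gives a barrier in electronic energy above the reactant at its lowest located minimum at ωB97M-V/def2-TZVP//B3LYP-D3(BJ)/def2-SVP in the gas phase that comes to 12.9 kcal/mol. The blind forecast of 27.0 kcal/mol for the barrier in electronic energy above the reactant at its lowest located minimum at ωB97M-V/def2-TZVP//B3LYP-D3(BJ)/def2-SVP in the gas phase came out 14.1 kcal/mol too high.

Bare electronic energy is only the starting kind. Zero-point energy enters next, and the step then has a barrier in electronic energy with zero-point energy above the reactant at its lowest located minimum at ωB97M-V/def2-TZVP//B3LYP-D3(BJ)/def2-SVP in the gas phase that comes to 11.1 kcal/mol. Enthalpy comes after it, with a barrier in enthalpy above the reactant at its lowest located minimum at ωB97M-V/def2-TZVP//B3LYP-D3(BJ)/def2-SVP in the gas phase that comes to 11.3 kcal/mol. Free energy is the next kind, and the harmonic treatment leaves a barrier in free energy (harmonic, 1 atm) above the reactant at its lowest located minimum at ωB97M-V/def2-TZVP//B3LYP-D3(BJ)/def2-SVP in the gas phase that comes to 11.1 kcal/mol. Treating the low modes after Grimme yields a barrier in free energy (low modes after Grimme, 1 atm) above the reactant at its lowest located minimum at ωB97M-V/def2-TZVP//B3LYP-D3(BJ)/def2-SVP in the gas phase that comes to 11.1 kcal/mol.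

The standard state of a free energy for dissolved species is the fixed concentration, in moles per litre, at which every species is counted. On that footing the harmonic treatment yields a barrier in free energy (harmonic, 1 M) above the reactant at its lowest located minimum at ωB97M-V/def2-TZVP//B3LYP-D3(BJ)/def2-SVP in the gas phase that comes to 11.1 kcal/mol. The low modes after Grimme, on the same footing, leave a barrier in free energy (low modes after Grimme, 1 M) above the reactant at its lowest located minimum at ωB97M-V/def2-TZVP//B3LYP-D3(BJ)/def2-SVP in the gas phase that comes to 11.1 kcal/mol.

What remains is the energy of the whole step, from the ring to the separated diene and dinitrogen. For this overall change the calculation arrives at a -35.6 kcal/mol reaction energy in electronic energy between the separate, relaxed molecules of the two sides at ωB97M-V/def2-TZVP//B3LYP-D3(BJ)/def2-SVP in the gas phase. The blind forecast of -45.0 kcal/mol for the reaction energy in electronic energy between the separate, relaxed molecules of the two sides at ωB97M-V/def2-TZVP//B3LYP-D3(BJ)/def2-SVP in the gas phase came out 9.4 kcal/mol too low.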